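Read off `O=C1CC[N+:6](=[CH2:5])[N-:1]1.COB(OC)[C:4]#[CH:2]>>COB(OC)[C:4]1=[CH:2][CH2:5][N:6]2CCC(=O)[N:1]21`, the bonds to be made are C5-C2 and N1-C4, and the bonds to be cut back are C5-N6 and C2-C4. The step drawn here, read from left to right, is a 1,3-dipolar cycloaddition of an azomethine imine to an alkyne. The first molecule is a five-membered ring of three carbons and two nitrogens. N1 carries the formal negative charge and is bonded to the ring's carbonyl carbon, and its neighbour N6 carries the formal positive charge. Outside the ring, N6 is double-bonded to C5, a methylene carbon with two hydrogens. The second molecule is an alkyne: C2 bears one hydrogen, and C4 bears a boron atom that holds two methoxy groups. C5-C2 forms, joining the methylene end to the hydrogen-bearing alkyne carbon, and N1-C4 forms, joining the negatively charged nitrogen to the boron-bearing carbon. C5-N6 drops to a single bond. C2-C4, triple in the alkyne, is a double bond in the product. The product has a new five-membered ring of C4, C2, C5, N6 and N1, fused to the original ring through the two nitrogens, and neither nitrogen carries a formal charge. One level serves throughout, B3LYP-D3(BJ)/def2-SVP, and the energies are electronic; the structures are the gas-phase ones throughout, and a solvent model is laid on them in single-point calculations; barriers are heights above the separated molecules. This step has a barrier of 3.3 kcal/mol in a conductor-like polarizable continuum model of acetonitrile and one of 2.1 kcal/mol in the SMD (solvation model based on density) continuum model of acetonitrile, and the shift is -1.2 kcal/mol. Taking the 207 counted steps of the class together, the shift of the barrier has -0.7 kcal/mol as its median and -1.3 kcal/mol to -0.3 kcal/mol as the span of eight in ten; this step is one of the counted; it lies within that span. As for a further step of this class, the barrier in the conductor-like model of acetonitrile less 0.7 kcal/mol serves as the estimate of the one in the SMD model of acetonitrile; that estimate has a margin of 0.6 kcal/mol, the farthest that the span runs from its median; such a margin leaves each model's own error aside; more than half of the median shift is margin here (0.6 kcal/mol of 0.7 kcal/mol): the direction carries to a further step, the size much less so. With this step's own numbers the rule reads 3.3 kcal/mol less 0.7 kcal/mol, or 2.6 kcal/mol, and the calculation in the SMD model of acetonitrile has 2.1 kcal/mol; the gap, 0.5 kcal/mol, lies inside the margin; without the 0.7 kcal/mol of the rule the gap is 1.2 kcal/mol.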